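The question is what has to happen to the atoms in `C[C@H:7]1[CH2:3][C:4](C2CCC2)=[N:2]1>>C/[CH:7]=[N:2]/[C:4](C1CCC1)=[CH2:3]`, and how high the barrier of that step is.

The bond to be broken is C3-C7, and no bond has to be made between atoms that stand apart in the reactant. The other changes are changes of order. C3-C4 rises to a double bond, N2-C7 rises to a double bond, and C4-N2 drops to a single bond.

The reactant is a ring of four atoms, one nitrogen and three carbons. Going round it from the nitrogen, N2 is double-bonded to C4, C4 is joined to the methylene carbon C3, C3 is joined to C7, and C7 is joined back to N2. C4 bears the cyclobutyl group, and C7 bears the methyl group and one hydrogen, which makes C7 the stereocentre as drawn. The cyclobutyl ring has four carbons of its own, and its bonds stay as drawn on both sides.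

Cutting C3-C7 leaves a chain in place of the ring, with C3, C4, N2 and C7 in a row. The reactant has one double bond in this row of atoms and the product has two, and these two flank the C4-N2 single bond. So C4 changes partner: its double bond runs to N2 in the reactant and to C3 in the product. N2 stays bonded to the same two carbons, C4 and C7.

In the product C3 is a terminal methylene, C4 still bears the cyclobutyl group, and C7 carries one hydrogen and the methyl group. As drawn, the methyl group and C4 stand on opposite sides of the N2-C7 double bond. C7 has three neighbours there and is no longer a stereocentre. The remaining question is the height of the barrier for this opening.

Each number in a solvent rests on single points at the gas-phase geometries, in electronic energy at B3LYP-D3(BJ)/def2-SVP, and is set against the gas phase; the barrier is counted from the minimum at the reactant end of the path; up to 0.5 kcal/mol counts as about the same.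

For this ring opening the calculation gives a barrier of 32.6 kcal/mol in the gas phase.

In the conductor-like model acetonitrile raises the barrier by 0.5 kcal/mol and toluene raises it by 0.3 kcal/mol: both count as about the same as in the gas phase.

In SMD acetonitrile raises the barrier by 1.3 kcal/mol and toluene raises it by 0.9 kcal/mol.

For acetonitrile SMD leaves the barrier 0.8 kcal/mol above the conductor-like model's, the larger of the two gaps between the models.

The charges are IAO charges.

The labelled atoms are N2, C3, C4 and C7, the atoms of the drawn ring, and the bonds that change at them are C3-C7, C3-C4, N2-C7 and C4-N2.

The labelled atoms bear 0.11 e more charge, whatever its sign, at the transition state than at the reactant end of the path.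

Take 100 steps computed alike whose labelled atoms bear over 0.10 e more charge, signs aside, at the transition state: acetonitrile in the conductor-like model lowers the barrier in 64 of them, leaves it about the same in 21 and raises it in 15; this step is among the 21 with about the same barrier; in SMD acetonitrile raises this step's barrier.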